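`Br[C:4]([CH:6]=[CH2:5])=[CH2:8].CC(C)(C)C[CH:9]=[O:2]`

Let us start with what sits on the reacting atoms. C4 carries the bromine and is doubly bonded to the methylene end C8. Its other neighbour is C6, which is doubly bonded to the methylene end C5. On the other molecule, the carbonyl carbon C9 bears a neopentyl group and a hydrogen, and O2 is its carbonyl oxygen. We write the step on the board as `Br[C:4]([CH:6]=[CH2:5])=[CH2:8].CC(C)(C)C[CH:9]=[O:2]>>CC(C)(C)C[C@H:9]1[CH2:8][C:4](Br)=[CH:6][CH2:5][O:2]1`. As drawn, from left to right, this step is a hetero-Diels-Alder reaction of a diene with a heterodienophile. From the drawing, C8-C9 forms and C5-O2 forms, so a six-membered ring closes with the bromine on C4. C4-C6 rises to a double bond, while C8-C4, C6-C5 and C9-O2 each drop to a single bond. The transition state we are looking at is the exo one.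

How high should this climb be? The forecaster reasoned that the simple alkyl group makes the carbonyl a weak dienophile. It judged both partners essentially unactivated. It argued that no catalyst polarises the carbonyl. On the reaction energy, the forecaster reasoned that three pi bonds are traded for two new single bonds and a new carbon-carbon pi bond. It expected the new carbon-oxygen bond to help. It expected the strong carbonyl pi bond to leave the step less exothermic than an all-carbon one.

For everything that follows, energies are given in electronic energy at ωB97M-V/def2-TZVP//B3LYP-D3(BJ)/def2-SVP in the gas phase and a barrier is counted from the separated molecules, unless something else is named. We begin with the bare saddle point, where the calculation finds a barrier of 25.6 kcal/mol in electronic energy above the separated molecules at ωB97M-V/def2-TZVP//B3LYP-D3(BJ)/def2-SVP in the gas phase. The blind forecast of 31.0 kcal/mol for the barrier in electronic energy above the separated molecules at ωB97M-V/def2-TZVP//B3LYP-D3(BJ)/def2-SVP in the gas phase turned out 5.4 kcal/mol too high.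

Now we work through the kinds of energy. Zero-point motion brings us to a barrier of 27.6 kcal/mol in electronic energy with zero-point energy above the separated molecules at ωB97M-V/def2-TZVP//B3LYP-D3(BJ)/def2-SVP in the gas phase. Enthalpy gives us a barrier of 26.7 kcal/mol in enthalpy above the separated molecules at ωB97M-V/def2-TZVP//B3LYP-D3(BJ)/def2-SVP in the gas phase. The free energy of activation is the Gibbs energy of the saddle point minus that of the starting species, thermal terms included, for a chosen standard state. With harmonic modes we write down a barrier of 41.0 kcal/mol in free energy (harmonic, 1 atm) above the separated molecules at ωB97M-V/def2-TZVP//B3LYP-D3(BJ)/def2-SVP in the gas phase. Treating the low modes after Grimme, we have a barrier of 41.7 kcal/mol in free energy (low modes after Grimme, 1 atm) above the separated molecules at ωB97M-V/def2-TZVP//B3LYP-D3(BJ)/def2-SVP in the gas phase. Changing the standard state leaves us with a barrier of 39.8 kcal/mol in free energy (low modes after Grimme, 1 M) above the separated molecules at ωB97M-V/def2-TZVP//B3LYP-D3(BJ)/def2-SVP in the gas phase.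

So far our zero has been the separated molecules. The two partners also form a complex, and we can count from that minimum. From the complex the calculation has a barrier of 29.2 kcal/mol in electronic energy above the complex of the two partners at ωB97M-V/def2-TZVP//B3LYP-D3(BJ)/def2-SVP in the gas phase. The same zero in free energy carries a barrier of 32.4 kcal/mol in free energy (low modes after Grimme, 1 M) above the complex of the two partners at ωB97M-V/def2-TZVP//B3LYP-D3(BJ)/def2-SVP in the gas phase.

Now for where the step leads, the ring `CC(C)(C)C[C@H]1CC(Br)=CCO1`. The path has a -23.6 kcal/mol reaction energy in electronic energy between the minima at the two ends of the path at B3LYP-D3(BJ)/def2-SVP in the gas phase. The refined energies give a -25.1 kcal/mol reaction energy in electronic energy between the minima at the two ends of the path at ωB97M-V/def2-TZVP//B3LYP-D3(BJ)/def2-SVP in the gas phase. The two sides show a -28.7 kcal/mol reaction energy in electronic energy between the separate, relaxed molecules of the two sides at ωB97M-V/def2-TZVP//B3LYP-D3(BJ)/def2-SVP in the gas phase. The blind forecast of -25.0 kcal/mol for the reaction energy in electronic energy between the separate, relaxed molecules of the two sides at ωB97M-V/def2-TZVP//B3LYP-D3(BJ)/def2-SVP in the gas phase turned out 3.7 kcal/mol too high.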